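`C[O:9][CH:2](O)[CH:7](O)[C:6]#N`

Bonds to make and break sit among O9, C2, C7 and C6: `C[O:9][CH:2](O)[CH:7](O)[C:6]#N>>O/[CH:7]=[CH:2]\O.C[O:9][C:6]#N`. The bonds that change in this step: a carbon-oxygen bond forms, a carbon-carbon bond breaks, a carbon-oxygen bond breaks and a carbon-carbon single bond becomes a double bond; the members of its class, steps that start from one molecule, drawn from two public data sets and recomputed here, share this pattern. Membership goes by the changing bonds and by which of them share an atom, not by what else the molecule bears; the largest member has 10 non-hydrogen atoms.

The reactant is a chain of three carbons, C2, C7 and C6, with a methoxy group joined to C2 through O9. C2 also bears a hydroxyl group and one hydrogen. C7 stands between C2 and C6 and bears a hydroxyl group and one hydrogen of its own. C6 is the carbon of the cyano group. O9-C6 forms, which puts the methoxy oxygen on the cyano carbon. C7-C6 breaks, which takes the cyano group off C7, and C2-O9 breaks, which takes the methoxy group off C2. C2-C7 rises to a double bond. One product is methyl cyanate, where O9 now links the methyl carbon to C6. The other is an enediol: C2 and C7 each bear one hydroxyl group and one hydrogen, with the hydroxyl groups drawn on the same side of the new double bond. At the saddle point the reacting atoms form a ring of four atoms: C2, O9, C6 and C7.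

Both barriers are electronic energies in the gas phase, counted from the minimum at the reactant end of the path, on geometries from B3LYP-D3(BJ)/def2-SVP. Between B3LYP-D3(BJ)/def2-SVP and ωB97M-V/def2-TZVP this step's barrier moves by +6.2 kcal/mol: from 53.0 kcal/mol to 59.2 kcal/mol. Eight of ten of the 343 steps of its class computed alike show a move between +0.9 kcal/mol and +6.6 kcal/mol, with a median of +3.6 kcal/mol: this step lies inside that span. Add the class's median to a barrier at B3LYP-D3(BJ)/def2-SVP: in eight of ten or more of these steps the sum lay within 3.0 kcal/mol of the barrier at ωB97M-V/def2-TZVP; on a next step of the class allow for as much. For this step the sum of 53.0 kcal/mol and the median is 56.6 kcal/mol; the barrier at ωB97M-V/def2-TZVP is 59.2 kcal/mol, 2.6 kcal/mol away, within the allowance; without the median the distance is 6.2 kcal/mol. This step is itself among the 343 steps counted.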